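Here is the step, `CCC[C:6]#[N+:9][CH-:5]/[C:4](C)=[N:2]/C>>CCC[c:6]1[n:9][cH:5][c:4](C)[n:2]1C`: you have to make C6-N2, and the drawing shows you no bond that breaks. As drawn, from left to right, this step is a ring closure of a C-imidoyl nitrile ylide to an imidazole.

What sits on the reacting atoms? C6 carries a propyl chain and is triple-bonded to N9, which bears the formal plus charge. C5 has one hydrogen and the formal minus charge. C4 carries a methyl group and is double-bonded to N2, and N2 carries a methyl group of its own. Now count round the product: C6, N9, C5, C4 and N2 make a five-membered ring. You also have to rework the chain itself: C5-C4 gains double-bond character, while C6-N9 and C4-N2 are drawn as multiple bonds on the left and as ring bonds on the right.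

So what do you want to ask? How close are C6 and N2 at the saddle point? How far has each bond changed there? Has charge moved on either end of the new bond?

The optimised transition state has a single imaginary frequency of 120i cm-1 and C6-N2 measuring 2.65 Å at the transition state, and you can set beside that C6-N2 measuring 1.38 Å at the product end of the path. The charges are IAO charges and the bond orders are of Wiberg's kind, in the IAO basis, at B3LYP-D3(BJ)/def2-SVP. C6-N2 stands at 8% of its change in bond order at the transition state. In the chain you find C5-C4 with a bond order of 1.16, C6-N9 with a bond order of 2.09 and C4-N2 with a bond order of 1.69. Where on the path does this point lie? The saddle point is early.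

And the charges? The calculation has N2 with a charge of -0.34 e at the reactant end of the path and N2 with a charge of -0.34 e at the transition state. At the other end of the new bond it has C6 with a charge of 0.03 e at the reactant end of the path and C6 with a charge of 0.08 e at the transition state.

How high is the climb to this saddle point? What follows is electronic energy at PBE0-D3(BJ)/def2-TZVP on geometries from B3LYP-D3(BJ)/def2-SVP in the gas phase wherever nothing else is named, with each barrier counted from the reactant at its lowest located minimum. The calculation gives a barrier of 2.1 kcal/mol in electronic energy above the reactant at its lowest located minimum at PBE0-D3(BJ)/def2-TZVP//B3LYP-D3(BJ)/def2-SVP in the gas phase. And where does the step end? It ends with a -64.5 kcal/mol reaction energy in electronic energy between the separate, relaxed molecules of the two sides at PBE0-D3(BJ)/def2-TZVP//B3LYP-D3(BJ)/def2-SVP in the gas phase.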